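I start from the drawing: `CCC[Si:5](C)(C)[CH2:4][C:1]#[N:3]>>CCC[Si:5](C)(C)[N:3]=[C:1]=[CH2:4]`. Si5-N3 has to form and Si5-C4 has to break. As drawn, from left to right, this step is a 1,3 shift of silicon from carbon to nitrogen in alpha-silyl nitriles.

I read the rest of the structures next. Silicon carries a propyl group and two methyl groups, and I see all three on both sides. C4 is a methylene carbon joined to silicon on the left and a methylene end on the right. C4-C1 rises to a double bond. C1-N3 is drawn triple on the left and double on the right. C1 stands between C4 and N3 on both sides.

Now I turn to the calculation. The saddle point and the minima on both sides were optimised at B3LYP-D3(BJ)/def2-SVP. I keep those geometries. Two further levels enter as single points on them: M06-2X/6-31G(d) and M06-2X/def2-TZVP. I put my questions down before any number. How high does this saddle point stand above the reactant? How far does that figure differ from level to level? Where does the product lie at each level?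

Unless the sentence names something else, read every energy as electronic energy at B3LYP-D3(BJ)/def2-SVP in the gas phase and every barrier as measured from the reactant at its lowest located minimum. I take the shift to M06-2X/def2-TZVP now. Set against B3LYP-D3(BJ)/def2-SVP, M06-2X/def2-TZVP//B3LYP-D3(BJ)/def2-SVP lowers the barrier, counted from the reactant at its lowest located minimum, by 3.6 kcal/mol; both barriers are in electronic energy in the gas phase.

Now I want the barriers themselves, level by level. I begin with the geometry's own level, and the calculation gives a barrier of 55.5 kcal/mol at B3LYP-D3(BJ)/def2-SVP in the gas phase, in electronic energy, above the reactant at its lowest located minimum. Next in my list stands a barrier of 54.5 kcal/mol at M06-2X/6-31G(d)//B3LYP-D3(BJ)/def2-SVP in the gas phase, in electronic energy, above the reactant at its lowest located minimum. Then I write down a barrier of 51.9 kcal/mol at M06-2X/def2-TZVP//B3LYP-D3(BJ)/def2-SVP in the gas phase, in electronic energy, above the reactant at its lowest located minimum.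

I move on to the product side and keep the levels in that order. My first entry is a reaction energy of 7.2 kcal/mol at B3LYP-D3(BJ)/def2-SVP in the gas phase, in electronic energy, between the reactant and the product, each at its lowest located minimum. Beside it I place a reaction energy of 11.1 kcal/mol at M06-2X/6-31G(d)//B3LYP-D3(BJ)/def2-SVP in the gas phase, in electronic energy, between the reactant and the product, each at its lowest located minimum. I close with a reaction energy of 7.2 kcal/mol at M06-2X/def2-TZVP//B3LYP-D3(BJ)/def2-SVP in the gas phase, in electronic energy, between the reactant and the product, each at its lowest located minimum.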